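The forecaster at our board sees the structures, the bonds that change, the level and the medium, and it sees none of the calculation's numbers. Here is the step as drawn: `O=S(=O)(N1CCN(C)CC1)c1ccc(c(c1)-c1[nH]c(=O)c2c(n1)c(F)[c:7]([cH:8][c:3]2OC)OC)OCC.[CH3:2]>>O(C)[C:3]1=c2c([nH]c(-c3cc(ccc3OCC)S(=O)(=O)N3CCN(C)CC3)nc2=C(F)[C:7]([C@H:8]1[CH3:2])OC)=O`. As drawn, the step is an addition of a small carbon radical to a carbon of a six-membered aromatic ring.

Let us read the drawing before anything else. In the substrate C8 bears a hydrogen and sits between C7 and C3, and each of those two carries a methoxy group. In the product C8 keeps its hydrogen and is bonded to C2, the carbon of the methyl radical. C8-C2 is the new bond, and nothing breaks. C7-C8 falls to a single bond as drawn, and C8-C3 drops to a single bond too.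

Now the forecaster's reasoning. The forecaster reasoned from additions to simple benzene rings. It thought the strong new sigma bond would repay the cost of giving up the aromatic ring. It argued that the oxygen lone pairs of the two methoxy groups should stabilise the radical of the adduct. It expected the spin to spread through the ring-fusion carbon into the fused ring with its carbonyl. It reasoned that the fluorine and the electron-poor fused ring should lower the acceptor orbitals. That would suit a mildly nucleophilic methyl radical. It judged C8 electron rich from the two donors, which should work against the addition. The forecaster thought a fused ring should lose less stabilisation than benzene. On balance it expected a barrier slightly below that of benzene. The forecaster pictured an early transition state with a long forming C8-C2 bond.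

We need energies now, and their convention goes on the board with them: barriers count from the isolated molecules, as gas-phase electronic energy. Both energies and geometries were obtained with a neural network potential named OrbMol v2.

Across the arrow we write a reaction energy that comes to -18.0 kcal/mol between the separated, relaxed molecules of both sides. For the height of the step, the calculation yields a barrier of 8.3 kcal/mol. The blind forecast of 7.5 kcal/mol for the barrier proved 0.8 kcal/mol too low. One starting conformer lies behind the barrier.

Next we turn to the ring bonds on either side of the attacked carbon. We write down C7-C8 at 1.40 Å at the start of the path, C7-C8 at 1.42 Å in the transition structure and C7-C8 at 1.50 Å at the product end. Beside them go C8-C3 at 1.39 Å at the reactant end of the path, C8-C3 at 1.41 Å at the saddle point and C8-C3 at 1.50 Å at the end of the path.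

Then the new bond itself. The optimised product has a C8-C2 separation of 1.54 Å at the product end. The transition state shows C8-C2 at 2.18 Å at the transition state. The guess of 2.30 Å for C8-C2 ended up 0.12 Å too long. The potential approximates ωB97M-V in def2-TZVPD. One shift fitted to DFT on related steps raised the energy of the separated reactants by four tenths of a kcal/mol.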